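Question: for the addition of `FC(F)(F)[C:7]#[N+:5][O-:8]` to `O=[N+]([O-])/[CH:3]=[CH:1]/C1CC1`, which gives `O=[N+]([O-])[C@@H:3]1[C:7](C(F)(F)F)=[N:5][O:8][C@H:1]1C1CC1`, describe the course of the bond changes along the computed path and state the height of the barrier.

Two bonds have to be made. C7-C3 forms between the carbon of the nitrile oxide that carries the trifluoromethyl group and the alkene carbon that carries the nitro group. O8-C1 forms between the terminal oxygen and the alkene carbon that carries the cyclopropyl group. No bond breaks outright. The triple bond C7-N5 drops to a double bond, and the double bond C3-C1 drops to a single bond. The reacting atoms C7, N5, O8, C1 and C3 close a ring of five atoms, so the product holds a five-membered ring with the nitro group on C3 and the cyclopropyl group on C1, next to each other.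

The drawn structures leave several things open. Does the path run through one stage or through an intermediate? Where on the path does the transition state lie? How long are the two new bonds there, and how high is the energy? How far have the two new bonds come at the product end of the path?

Two conventions are needed for the answers. For the bonds, by bond order is meant the Wiberg bond order in the IAO basis. For the energies, energies are given in electronic energy at B3LYP-D3(BJ)/def2-SVP in the gas phase, unless something else is named, and a barrier is counted from the complex of the two partners.

On the number of stages, the calculation finds that the path has a single stage. There is then one saddle point to locate, and the transition state comes at 30% of the stretch of the path in which the bonds change. In terms of the bonds themselves, judged by how far the bond changes have come, the transition state is early.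

At the saddle point the things to look at are the two gaps across which the ring closes, from C7 to C3 and from O8 to C1, and the energy paid to reach this arrangement: at 30% of the stretch of the path in which the bonds change the electronic energy at B3LYP-D3(BJ)/def2-SVP in the gas phase is 15.9 kcal/mol above the complex of the two partners, with C7-C3 at 2.17 Å (bond order 0.30), O8-C1 at 2.40 Å (0.20).

The height of the path at this point is the barrier of the reaction, which comes out as a 15.9 kcal/mol barrier in electronic energy above the complex of the two partners at B3LYP-D3(BJ)/def2-SVP in the gas phase. A single-point energy on the same geometries yields an 18.4 kcal/mol barrier in electronic energy above the complex of the two partners at ωB97M-V/def2-TZVP//B3LYP-D3(BJ)/def2-SVP in the gas phase.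

Beyond the saddle point the next thing to ask is where each new bond passes the midpoint of its change. For the carbon-carbon bond, C7-C3 is half changed at 42% of the stretch of the path in which the bonds change. For the carbon-oxygen bond, O8-C1 is half changed at 56% of that stretch.

What remains is the product end of the path. There the ring is to be inspected once more at the same two bonds, along with the energy relative to the starting complex: at 98% of the stretch of the path in which the bonds change the electronic energy at B3LYP-D3(BJ)/def2-SVP in the gas phase is 27.2 kcal/mol below the complex of the two partners, with C7-C3 at 1.53 Å (bond order 0.97), O8-C1 at 1.63 Å (0.80).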